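A: The forecaster could see the structures and the bonds that change; it could see no number of the calculation. The reaction as drawn is `c1ccc2c(cc([c:1]([Cl:3])n2)CNCc2ccccc2)c1.C[S-:7]>>[Cl-:3].N(Cc1[c:1]([S:7]C)nc2ccccc2c1)Cc1ccccc1`.

B: What can be read off that drawing?

A: The bond C1-S7 forms and the bond Cl3-C1 breaks. C1 is the ring carbon that bears the chlorine.

B: And the class of the step?

A: What happens here is an attack by an anion at an aromatic carbon that carries a halogen.

B: How would somebody reason toward a barrier from the structures alone?

A: The forecaster reasoned that the ring nitrogen should activate C1 by taking up negative charge. It judged that activation to be only moderate, with no nitro-type acceptor on the ring. The forecaster thought the amine hydrogen of the side arm should bind the thiolate before reaction, and it reasoned that this contact would raise the barrier. From these points the forecaster inferred a single figure for the barrier.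

B: What was expected of the two bonds at the transition state?

A: The forecaster expected one transition state in which sulfur would arrive as chloride begins to leave. It reasoned that a clearly exothermic step should favour a somewhat early transition state with respect to loss of chloride. The forecaster expected C1-S7 to be well longer than a normal bond of that kind, and it expected Cl3-C1 to be clearly stretched.

B: What lies behind the calculated figures?

A: Both geometries and energies come from OrbMol v2, which is a neural network potential. Barriers count from the complex of the two partners, in gas-phase free energy (low modes after Grimme, 1 atm and 298 K), unless said otherwise.

B: How high is the step?

A: The step has a barrier that comes to 9.8 kcal/mol. The blind forecast of 16.0 kcal/mol for the barrier proved 6.2 kcal/mol too high. The path was followed from one starting conformer.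

B: And the two sides of the step?

A: Between them the calculation sets a -36.5 kcal/mol reaction energy between the minima at either end, where the products stay together as one complex.

B: What do the bonds look like at the transition state?

A: GFN2-xTB supplied the Wiberg bond orders and the charges. The saddle point carries a C1-S7 bond order of 0.47 in the transition structure and a Cl3-C1 bond order of 0.86.

B: Where does the charge go between the partners?

A: The methanethiolate has given up charge at the saddle point, and the substrate has taken up charge at the saddle point.

B: Now the lengths, beginning with the bond to sulfur.

A: The optimised structures have C1-S7 at 1.78 Å at the product end and C1-S7 measuring 2.27 Å in the transition structure. The guess of 2.27 Å for C1-S7 was right to the printed digit.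

B: And the bond to chlorine?

A: The computed structures show Cl3-C1 measuring 1.74 Å in the path's first minimum and Cl3-C1 measuring 1.83 Å in the transition structure. The guess of 1.97 Å for Cl3-C1 was 0.14 Å too long. The potential was built to copy ωB97M-V in def2-TZVPD. To match DFT on similar steps, the energy of the saddle point was lowered by three tenths of a kcal/mol.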